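`C/[C:8](=[CH:6]/[CH:1]=[N:3]/C1CC1)[O:2][SiH:4](C)C`

The two bonds at stake in this case are N3-Si4 and O2-Si4, in the reaction `C/[C:8](=[CH:6]/[CH:1]=[N:3]/C1CC1)[O:2][SiH:4](C)C>>C[C:8](/[CH:6]=[CH:1]\[N:3](C1CC1)[SiH:4](C)C)=[O:2]`. The step drawn here, read from left to right, is a 1,5-shift of a silyl group from oxygen to nitrogen. The reactant is a silyl enol ether of an unsaturated imine: O2 links the enol carbon C8 to Si4, and the carbon-nitrogen double bond N3-C1 stands at the other end of the conjugated chain O2, C8, C6, C1, N3. The product is an enaminone, a methyl ketone at C8 with a silylated nitrogen at the other end of the carbon-carbon double bond. On the product side N3-Si4 is the new bond, and O2-Si4 is gone. The silyl group moves between the two ends of the chain and carries a hydrogen and two methyl groups on Si4. N3 bears a cyclopropyl group, and C8 bears a methyl group. C8-O2 rises to a double bond, and C6-C8 drops to a single bond. C1-C6 rises to a double bond, and N3-C1 drops to a single bond. As drawn, O2 and C1 lie on the same side of C6-C8 in the reactant, and N3 and C8 lie on the same side of C1-C6 in the product. Throughout this class one molecule becomes another; energies, geometries and harmonic frequencies alike come from B3LYP-D3(BJ)/def2-SVP, gas phase; both reaction energies are differences between the reactant and the product, each at its lowest located minimum, product side less reactant side; each species counts as an ideal gas at 1 atm, 298.15 K. A correction of +0.4 kcal/mol leads from this step's reaction energy of 0.0 kcal/mol in electronic energy to 0.4 kcal/mol in free energy. This correction is made of +0.6 kcal/mol in zero-point energy and thermal enthalpy and -0.2 kcal/mol in the entropy term. Across all classes, over 14,077 computed steps in which one molecule becomes another (none larger than 26 non-hydrogen atoms), around a median of 0.0 kcal/mol, four in five of the corrections lie from -1.7 kcal/mol to +2.8 kcal/mol; without a class to go by, the estimate is the electronic reaction energy itself, give or take 2.8 kcal/mol. Set apart as this class, 66 counted steps show a median correction of +1.4 kcal/mol, with +0.3 kcal/mol to +2.5 kcal/mol for four in five; this step lies inside that range. To estimate the reaction energy in free energy of a further step of this class, add 1.4 kcal/mol to its electronic reaction energy and allow 1.1 kcal/mol, as far as that range reaches from the median; the margins told here describe the correction's spread, not the reaction energy's accuracy. This step by the coarser rule: 0.0 kcal/mol unchanged, against 0.4 kcal/mol from the calculation, a gap of 0.4 kcal/mol, inside that rule's margin of 2.8 kcal/mol. With the class known, 0.0 kcal/mol plus 1.4 kcal/mol comes to 1.4 kcal/mol, which leaves 1.0 kcal/mol to the computed 0.4 kcal/mol, inside the class's margin of 1.1 kcal/mol; of the two the rule by the count of molecules lands nearer.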